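The step is `C[N+:9](=[CH2:1])[C-:5](C#N)[C:8](C(F)(F)F)=[O:4]>>C[N:9]1[CH2:1][O:4][C:8](C(F)(F)F)=[C:5]1C#N`, and the one bond to be made is C1-O4. The drawing marks no bond as broken. In the drawing, C5-C8 rises to a double bond, N9-C1 drops to a single bond and C8-O4 drops to a single bond.

In the reactant, N9 carries a methyl group and a formal positive charge, and C5 carries the cyano group and a formal negative charge. C8 bears the trifluoromethyl group and the oxygen O4. The chain from the methylene end C1 through N9, C5 and C8 to O4 holds five atoms, so joining its two ends gives a five-membered ring. The product has no formal charges.

The step drawn here, read from left to right, is a ring closure of an acyl azomethine ylide to a 4-oxazoline.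

The saddle point and the minima on both sides were optimised at B3LYP-D3(BJ)/def2-SVP in the gas phase, and each further level below is a single point on those structures. This discussion concerns this one saddle point and passes no judgement between levels. How high is the barrier at the level of the geometry? How far does that number differ when the basis set or the functional is changed?

What follows is electronic energy at B3LYP-D3(BJ)/def2-SVP in the gas phase wherever nothing else is named, with each barrier counted from the reactant at its lowest located minimum.

Take the basis set to begin with. Going from B3LYP-D3(BJ)/def2-SVP to B3LYP-D3(BJ)/def2-TZVP//B3LYP-D3(BJ)/def2-SVP, in electronic energy in the gas phase, moves the barrier, counted from the reactant at its lowest located minimum, by 0.3 kcal/mol, which counts as about the same. The next level keeps the basis set of the geometry's level and changes the functional. Going from B3LYP-D3(BJ)/def2-SVP to PBE0-D3(BJ)/def2-SVP//B3LYP-D3(BJ)/def2-SVP, in electronic energy in the gas phase, lowers the barrier, counted from the reactant at its lowest located minimum, by 1.3 kcal/mol. One further functional remains, again with that basis set. Going from B3LYP-D3(BJ)/def2-SVP to ωB97X-D/def2-SVP//B3LYP-D3(BJ)/def2-SVP, in electronic energy in the gas phase, moves the barrier, counted from the reactant at its lowest located minimum, by 0.8 kcal/mol, which counts as about the same.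

The barriers themselves come next, beginning with the level of the geometry and keeping the same order of levels. Keeping the structures of the saddle point and of the minima on both sides as B3LYP-D3(BJ)/def2-SVP gave them, the barrier in electronic energy above the reactant at its lowest located minimum in the gas phase is 11.0 kcal/mol at B3LYP-D3(BJ)/def2-SVP, 10.7 kcal/mol at B3LYP-D3(BJ)/def2-TZVP, 9.7 kcal/mol at PBE0-D3(BJ)/def2-SVP and 10.2 kcal/mol at ωB97X-D/def2-SVP.

What remains open is the energy between the two ends of the step. The calculation arrives at a reaction energy of -1.4 kcal/mol in electronic energy between the separate, relaxed molecules of the two sides at B3LYP-D3(BJ)/def2-SVP in the gas phase. Next comes a reaction energy of -0.6 kcal/mol in electronic energy between the separate, relaxed molecules of the two sides at B3LYP-D3(BJ)/def2-TZVP//B3LYP-D3(BJ)/def2-SVP in the gas phase. The two remaining levels give a reaction energy of -5.6 kcal/mol in electronic energy between the separate, relaxed molecules of the two sides at PBE0-D3(BJ)/def2-SVP//B3LYP-D3(BJ)/def2-SVP in the gas phase and a reaction energy of -5.9 kcal/mol in electronic energy between the separate, relaxed molecules of the two sides at ωB97X-D/def2-SVP//B3LYP-D3(BJ)/def2-SVP in the gas phase.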